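Two ring openings start from the same molecule, `C[C:3]1=[CH:4][C:8](=O)[C@@:9]1(C)Cl`, and they differ in the alkene they make. The starting structure is a four-membered ring that holds a carbonyl group. Reading round it, C3 carries a methyl group and is doubly bonded to C4, C4 bears a hydrogen and is joined to the carbonyl carbon C8, and C9, with a methyl group and a chlorine, links C8 back to C3.

On the Z-alkene path the atoms map as `C[C:3]1=[CH:4][C:8](=O)[C@@:9]1(C)Cl>>C/[C:3]([CH:4]=[C:8]=O)=[C:9](\C)Cl`, and on the E-alkene path as `C[C:3]1=[CH:4][C:8](=O)[C@@:9]1(C)Cl>>C/[C:3]([CH:4]=[C:8]=O)=[C:9](/C)Cl`. In each, C8-C9 breaks, C3-C9 rises to a double bond, C8-C4 rises to a double bond and C4-C3 drops to a single bond. The list of changes is one and the same for both paths, with one bond broken and none formed. The ring is gone in each product, and C8 still holds its oxygen by a double bond.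

Each end of the new alkene carries two different substituents: C9 has a methyl group and a chlorine, and C3 has a methyl group and the chain through C4. Two alkene names are therefore open for the product. The Z-alkene product is `C/C(Cl)=C(\C)C=C=O`, and the E-alkene product is `C/C(Cl)=C(/C)C=C=O`.

With the bond changes shared, the questions concern the two transition states. How long is the breaking bond in each? How high does each barrier stand above the shared reactant? Do the two products differ in their energy relative to that reactant? Throughout, charges are IAO charges and bond orders are Wiberg bond orders in the IAO basis, at B3LYP-D3(BJ)/def2-SVP.

Begin with the geometry of the breaking bond. Along the Z-alkene path the calculation finds C8-C9 measuring 2.17 Å at the Z-alkene transition state. The optimised saddle point of the other path has C8-C9 measuring 2.12 Å at the E-alkene transition state.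

Next come the heights of these two saddle points, and with them the convention for energies: unless something else is named, an energy here is an electronic energy at ωB97M-V/def2-TZVP on geometries from B3LYP-D3(BJ)/def2-SVP in the gas phase, and a barrier is counted from the reactant at its lowest located minimum. For the two ring openings, from the E-alkene path to the Z-alkene path the barrier in electronic energy above the reactant at its lowest located minimum at ωB97M-V/def2-TZVP//B3LYP-D3(BJ)/def2-SVP in the gas phase goes up by 7.4 kcal/mol, from 29.7 kcal/mol to 37.1 kcal/mol. On these barriers, the E-alkene path is favoured over the Z-alkene path, of the paths computed.

Does a comparable separation appear between the two products? The reaction energy in electronic energy between the separate, relaxed molecules of the two sides at ωB97M-V/def2-TZVP//B3LYP-D3(BJ)/def2-SVP in the gas phase on the E-alkene path, 2.2 kcal/mol, and that on the Z-alkene path, 1.4 kcal/mol, are about the same.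

Back at the saddle points, the breaking bond can now be set side by side. C8-C9 at the E-alkene transition state, 2.12 Å, is shorter than that bond at the Z-alkene transition state, 2.17 Å. Where along each path does the saddle point stand? The transition state is late in both paths. And what of the two carbons that part company? The two paths are about the same in the charge on C8 and the charge on C9, all at the transition state.

One further comparison comes from the method behind the geometries, for the reader to set beside the gap above: the barrier in electronic energy above the reactant at its lowest located minimum at B3LYP-D3(BJ)/def2-SVP in the gas phase on the E-alkene path, 26.7 kcal/mol, is lower than that on the Z-alkene path, 34.3 kcal/mol.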